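What path does the step `CCC/[CH:2]=[CH:5]/[CH2:7][B:6](C)C>>CCC[C@@H:2]([CH:5]=[CH2:7])[B:6](C)C` take, where does its transition state lie, and how high is its barrier?

In the reactant, B6 carries two methyl groups and stands on the methylene carbon C7. C7 is joined to C5, C5 is double-bonded to C2, and C2 carries the propyl chain. In the product, B6 stands on C2, which keeps the propyl chain, and C5 and C7 make up a terminal vinyl group. B6-C2 forms and B6-C7 breaks, C7-C5 rises to a double bond and C5-C2 drops to a single bond. The step drawn here, read from left to right, is a 1,3-borotropic shift of an allylboron compound.

From the structures one would expect the empty p orbital on boron to interact with the pi system of the alkene during the migration. The forecaster reasoned that the step would pass through a single bridged arrangement with B6 partly bonded to both C7 and C2. The forecaster concluded that nothing would dissociate and that no intermediate would be plausible. The forecaster expected B6-C2 and B6-C7 to change in concert, since boron would bridge both termini through the pi system. The forecaster pictured the transition state as bridged and roughly symmetric. One would also expect the empty p orbital to favour the bridged geometry. The forecaster argued that alkyl substitution at C2 and a reactant on the more stable side would add to the barrier relative to a degenerate shift.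

Now to the calculation: what follows is electronic energy at B3LYP-D3(BJ)/def2-SVP in the gas phase wherever nothing else is named, with each barrier counted from the minimum at the reactant end of the path. Bond orders are Wiberg bond orders in the IAO basis and charges are IAO charges.

The contacts to watch are those of B6 with C2 and C7: 2% into the stretch of the path in which the bonds change, the electronic energy at B3LYP-D3(BJ)/def2-SVP in the gas phase stands at 3.6 kcal/mol above the minimum at the reactant end of the path; B6-C2 is 2.71 Å long (bond order 0.12), B6-C7 is 1.59 Å long (0.94). Then look at B6-C2 and B6-C7 again: 50% into that stretch the energy stands at 12.6 kcal/mol; B6-C2 is 2.04 Å long (bond order 0.39), B6-C7 is 1.68 Å long (0.77). At 50% of that stretch the path is not yet at its end: the energy there lies 9.6 kcal/mol above the minimum at the product end of the path. The calculation finds a reaction energy of 3.0 kcal/mol in electronic energy between the minima at the two ends of the path at B3LYP-D3(BJ)/def2-SVP in the gas phase.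

Where does the transition state lie? The transition state lies at 65% of the stretch of the path in which the bonds change. How far have the two bonds moved at that point? The blind forecast that the transition state would be central holds: the two forming and breaking bonds have made 57% of their change in bond order at the transition state, on average: by that measure (under 40% early, over 60% late) it is central; where it lies on the way, in per cent of the stretch, is another measure.

Do B6-C2 and B6-C7 change together or one after the other? B6-C2 reaches half of its change at 57% of the stretch of the path in which the bonds change, and B6-C7 reaches half of its change at 66% of that stretch. The blind forecast that the two bonds would change together along the path has the numbers leaning against it: they put B6-C2 ahead, though not by enough on every measure for a firm call.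

How many stages does the path have? The forecast that the path would run in one stage holds: the path runs in one stage.

How high is the barrier? The calculation gives a barrier in electronic energy above the minimum at the reactant end of the path at ωB97M-V/def2-TZVP//B3LYP-D3(BJ)/def2-SVP in the gas phase that comes to 12.4 kcal/mol. Beside it stands a barrier in electronic energy above the minimum at the reactant end of the path at B3LYP-D3(BJ)/def2-SVP in the gas phase that comes to 14.9 kcal/mol. The blind forecast of 17.0 kcal/mol for the barrier in electronic energy above the minimum at the reactant end of the path at B3LYP-D3(BJ)/def2-SVP in the gas phase was 2.1 kcal/mol too high.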